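In `C[c:9]1nc[cH:4][n:3][n:1]1.OC[C:7]#[CH:6]>>C[c:9]1nc[cH:4][cH:6][c:7]1CO.[N:3]#[N:1]`, a methyl group sits on C9 of the ring on the left, next to N1 and to a ring nitrogen that bears no label, and a hydroxymethyl group sits on C7 of the alkyne; C4 and C6 each carry one hydrogen. As drawn, from left to right, this step is a Diels-Alder reaction of a triazine or pyridazine with an alkyne in which dinitrogen leaves in the same kinetic step. From the saddle point the path followed at this level leads down to the aromatic ring and dinitrogen and passes the bicyclic adduct's geometry without stopping at a minimum. One reactant, `C[c:9]1nc[cH:4][n:3][n:1]1`, is a triazine, a six-membered ring of three nitrogen atoms and three carbon atoms. The other, `[CH:6]#[C:7]CO`, is propargyl alcohol. In the triazine, C9 is bonded to N1 and C4 to N3, and N1 and N3 are neighbours. A triple bond joins C7 and C6 in the alkyne. On the product side, the new bonds are C9-C7 and C4-C6. The bonds C9-N1 and N3-C4 are gone. N1 and N3 make up `N#N`, dinitrogen, in which a triple bond joins them. The other product, `C[c:9]1nc[cH:4][cH:6][c:7]1CO`, is a pyridine, with a six-membered ring of one nitrogen atom and five carbon atoms. Its ring holds C9, C7, C6 and C4 in that sequence. The methyl and hydroxymethyl groups stand on the adjacent ring carbons C9 and C7. Electronic energies in the gas phase are used throughout; the two levels differ in how the energy is computed, not in the structures: the geometries are those of B3LYP-D3(BJ)/def2-SVP; each reaction energy is taken between the separate, relaxed molecules of the two sides. For this step the calculation gives a reaction energy of -99.1 kcal/mol at M06-2X/def2-TZVP and of -100.1 kcal/mol at ωB97M-V/def2-TZVP: the reaction energy shifts by -1.0 kcal/mol. For this class (296 counted steps), the shift has a median of -1.4 kcal/mol, eight of ten from -1.8 kcal/mol to -0.9 kcal/mol; this step is among those counted and lies inside that span. On a further step of the class, the reaction energy at ωB97M-V/def2-TZVP is estimated as the one at M06-2X/def2-TZVP less 1.4 kcal/mol; 0.5 kcal/mol is the margin, as far as that span reaches from the median; what the margin covers is the shift's spread among the counted steps, not the error of either level. On this step: -99.1 kcal/mol less 1.4 kcal/mol gives -100.5 kcal/mol, against -100.1 kcal/mol at ωB97M-V/def2-TZVP; the two values lie 0.4 kcal/mol apart, inside the margin; the rule aside, 1.0 kcal/mol separates the value at M06-2X/def2-TZVP from the value at ωB97M-V/def2-TZVP.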